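Notes to self, starting from the drawing: `C1CC1[C:1]#[N+:9][N-:3][CH:7]=[CH2:6]>>C1CC1[C:1]1=[N:9][N:3]=[CH:7][CH2:6]1`. The cyclopropyl group sits on C1, and C1 carries no hydrogen. N9 has the formal plus charge and N3 the formal minus charge. N3 also bears the vinyl arm: C7 with its one hydrogen, then C6, a methylene end. As drawn, from left to right, this step is a 1,5-electrocyclisation of an N-vinyl nitrile imine.

What has to change? C1-C6 forms, and no bond is drawn as breaking. The open chain of C1, N9, N3, C7 and C6 closes on itself. The product `[CH:7]1=[N:3][N:9]=[C:1](C2CC2)[CH2:6]1` holds a five-membered ring, with the cyclopropyl group still attached. C7-C6 drops to a single bond. N3-C7 rises to a double bond. C1-N9 is drawn triple on the left and double on the right. N3-N9 is drawn single on both sides.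

That leaves several things open. How long is C1-C6 at the saddle point, and how far has it come? Where does the saddle point lie between the two ends? How much of the redrawing along the chain shows up there? Do the two carbons that bond change in charge on the way? How high is the climb, and where does the step end?

By bond order is meant the Wiberg bond order in the IAO basis, by charge the IAO charge, at B3LYP-D3(BJ)/def2-SVP. The optimised saddle point has a single imaginary frequency of 433i cm-1. In that structure the calculation shows C1-C6 measuring 2.40 Å at the transition state, with a C1-C6 bond order of 0.33. The finished ring has C1-C6 measuring 1.50 Å at the product end of the path. C1-C6 stands at 25% of its change in bond order at the transition state, and the saddle point is early. Along the path the bonds change in one stage.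

Now the chain, bond by bond. On the carbon side, the saddle point has an N3-C7 bond order of 1.36 at the transition state and a C7-C6 bond order of 1.56. Around the nitrogens, the same structure has a C1-N9 bond order of 2.00 and an N3-N9 bond order of 1.33.

On to the charges at the two bonding ends. For the carbon bearing the cyclopropyl group, the calculation has C1 with a charge of 0.00 e at the reactant end of the path against C1 with a charge of 0.06 e at the transition state. For the methylene end, the computed values are C6 with a charge of -0.37 e at the reactant end of the path and C6 with a charge of -0.37 e at the transition state.

Energies last. What follows is electronic energy at ωB97M-V/def2-TZVP on geometries from B3LYP-D3(BJ)/def2-SVP in the gas phase wherever nothing else is named, with each barrier counted from the minimum at the reactant end of the path. The climb comes out as a barrier of 12.8 kcal/mol in electronic energy above the minimum at the reactant end of the path at ωB97M-V/def2-TZVP//B3LYP-D3(BJ)/def2-SVP in the gas phase. The step ends with a reaction energy in electronic energy between the minima at the two ends of the path at ωB97M-V/def2-TZVP//B3LYP-D3(BJ)/def2-SVP in the gas phase that comes to -49.3 kcal/mol.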